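In the reaction `C/[CH:2]=[CH:6]/[CH:7]=[O:4].CS/[CH:8]=[CH:1]/C>>CS[C@@H:8]1[O:4][CH:7]=[CH:6][C@@H:2](C)[C@H:1]1C`, C2 and C1 each carry a methyl group, C8 carries a methylthio group, and C7, next to C6, carries the oxygen O4 and a hydrogen. Two bonds form, C2-C1 and O4-C8, and the drawn product holds a ring of six atoms: C1, C2, C6, C7, O4 and C8. C7-O4 drops to a single bond, C2-C6 drops to a single bond and C1-C8 drops to a single bond, while C6-C7 rises to a double bond. As drawn, from left to right, this step is a hetero-Diels-Alder reaction of a heterodiene with an alkene. The group on the alkene carbon without the donor sits under the heterodiene's two inner atoms, and the donor group on the alkene points away from them.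

The saddle point of this step and the minima on both sides were optimised at B3LYP-D3(BJ)/def2-SVP; every other level named here is a single point on those geometries. How high is the barrier at the geometry's own level, what reaction energy goes with it, and how far do these numbers differ from level to level? Unless the sentence names something else, read every energy as electronic energy at B3LYP-D3(BJ)/def2-SVP in the gas phase and every barrier as measured from the separated molecules.

The starting figure from the calculation is a 13.2 kcal/mol barrier at B3LYP-D3(BJ)/def2-SVP in the gas phase, in electronic energy, above the separated molecules. Across the whole step there is a reaction energy of -27.8 kcal/mol at B3LYP-D3(BJ)/def2-SVP in the gas phase, in electronic energy, between the separate, relaxed molecules of the two sides.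

The next single point keeps the basis set of the geometry's level and yields a 23.1 kcal/mol barrier at B3LYP/def2-SVP//B3LYP-D3(BJ)/def2-SVP in the gas phase, in electronic energy, above the separated molecules. For the whole step it yields a reaction energy of -17.6 kcal/mol at B3LYP/def2-SVP//B3LYP-D3(BJ)/def2-SVP in the gas phase, in electronic energy, between the separate, relaxed molecules of the two sides. With B3LYP-D3(BJ)/def2-SVP as the reference, B3LYP/def2-SVP//B3LYP-D3(BJ)/def2-SVP gives a barrier, counted from the separated molecules, that is 9.9 kcal/mol higher, in electronic energy in the gas phase.

Now the basis set changes, which brings a 17.7 kcal/mol barrier at B3LYP-D3(BJ)/def2-TZVP//B3LYP-D3(BJ)/def2-SVP in the gas phase, in electronic energy, above the separated molecules. The step as a whole comes with a reaction energy of -19.4 kcal/mol at B3LYP-D3(BJ)/def2-TZVP//B3LYP-D3(BJ)/def2-SVP in the gas phase, in electronic energy, between the separate, relaxed molecules of the two sides. With B3LYP-D3(BJ)/def2-SVP as the reference, B3LYP-D3(BJ)/def2-TZVP//B3LYP-D3(BJ)/def2-SVP gives a barrier, counted from the separated molecules, that is 4.5 kcal/mol higher, in electronic energy in the gas phase.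

Another functional with another basis set follows, and the saddle point then stands at a 17.3 kcal/mol barrier at M06-2X/6-31G(d)//B3LYP-D3(BJ)/def2-SVP in the gas phase, in electronic energy, above the separated molecules. The two sides of the step are separated by a reaction energy of -34.4 kcal/mol at M06-2X/6-31G(d)//B3LYP-D3(BJ)/def2-SVP in the gas phase, in electronic energy, between the separate, relaxed molecules of the two sides. With B3LYP-D3(BJ)/def2-SVP as the reference, M06-2X/6-31G(d)//B3LYP-D3(BJ)/def2-SVP gives a barrier, counted from the separated molecules, that is 4.1 kcal/mol higher, in electronic energy in the gas phase.

Two levels remain. The first of them assigns the saddle point a 20.4 kcal/mol barrier at ωB97M-V/def2-TZVP//B3LYP-D3(BJ)/def2-SVP in the gas phase, in electronic energy, above the separated molecules, and the step a reaction energy of -28.2 kcal/mol at ωB97M-V/def2-TZVP//B3LYP-D3(BJ)/def2-SVP in the gas phase, in electronic energy, between the separate, relaxed molecules of the two sides. With B3LYP-D3(BJ)/def2-SVP as the reference, ωB97M-V/def2-TZVP//B3LYP-D3(BJ)/def2-SVP gives a barrier, counted from the separated molecules, that is 7.2 kcal/mol higher, in electronic energy in the gas phase.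

The last single point assigns the saddle point a 19.5 kcal/mol barrier at ωB97X-D/6-311+G(d,p)//B3LYP-D3(BJ)/def2-SVP in the gas phase, in electronic energy, above the separated molecules. For the step it assigns a reaction energy of -27.0 kcal/mol at ωB97X-D/6-311+G(d,p)//B3LYP-D3(BJ)/def2-SVP in the gas phase, in electronic energy, between the separate, relaxed molecules of the two sides. With B3LYP-D3(BJ)/def2-SVP as the reference, ωB97X-D/6-311+G(d,p)//B3LYP-D3(BJ)/def2-SVP gives a barrier, counted from the separated molecules, that is 6.3 kcal/mol higher, in electronic energy in the gas phase.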